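You have two molecules on the board, and the groups on their reacting atoms can be read straight off the drawing: `[CH:2]#[N+:4][NH-:3].CC[C:6](C1CC1)=[O:5]>>CC[C@:6]1(C2CC2)[NH:3][N:4]=[CH:2][O:5]1`. The step drawn here, read from left to right, is a 1,3-dipolar cycloaddition of a nitrile imine to a carbonyl group.

What sits at the carbonyl group of `CC[C:6](=[O:5])C1CC1`? C6 is double-bonded to O5 and carries two carbon groups, an ethyl group and a cyclopropyl ring, a ring of three carbons. C6 bears no hydrogen, and O5 bears nothing beyond its bond to C6.

Now turn to `[CH:2]#[N+:4][NH-:3]`, a chain of three heavy atoms. At one end stands C2, with a single hydrogen and a triple bond to N4. In the middle stands N4, with a formal positive charge and no hydrogen. At the other end stands N3, with a single hydrogen and a formal negative charge. There is no carbon substituent anywhere on this chain.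

Which atoms join up? The two ends of the chain each take one atom of the carbonyl group. C2-O5 forms as a new bond, and N3-C6 forms as a new bond. Two bonds form and none breaks. C2-N4 drops to a double bond, and O5-C6 drops to a single bond.

What is new in `CC[C@:6]1(C2CC2)[NH:3][N:4]=[CH:2][O:5]1`? It has a five-membered ring made of C6, N3, N4, C2 and O5, and it carries no formal charges. C6 now bears the ethyl group, the cyclopropyl ring, O5 and N3, and it is drawn as a stereocentre. C2 and N3 each keep their hydrogen.

On geometries from B3LYP-D3(BJ)/def2-SVP throughout: electronic energies in the gas phase, with barriers from the separated molecules. +2.7 kcal/mol: by so much this step's barrier moves from B3LYP-D3(BJ)/def2-SVP, 9.0 kcal/mol, to B3LYP-D3(BJ)/def2-TZVP, 11.7 kcal/mol. Over 35 steps of the class, computed alike, that change has a median of +2.9 kcal/mol; its middle eight tenths run from +2.4 kcal/mol to +4.7 kcal/mol: this step lies inside that span. For a next step of this class computed alike: add the class's median to the barrier at B3LYP-D3(BJ)/def2-SVP and allow for 1.8 kcal/mol: in eight of ten or more of these steps the sum lay that near the barrier at B3LYP-D3(BJ)/def2-TZVP. On this step itself 9.0 kcal/mol with the median added gives 11.9 kcal/mol, 0.2 kcal/mol from the 11.7 kcal/mol at B3LYP-D3(BJ)/def2-TZVP: within that allowance; taken as it is, the barrier at B3LYP-D3(BJ)/def2-SVP misses that at B3LYP-D3(BJ)/def2-TZVP by 2.7 kcal/mol; this step is itself among the 35 steps counted.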